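Notes to self on the fragmentation of `CC1(N)COC1=O`. What the forecaster could see: the drawn structures, the list of bonds that change, the level and the medium. What it could not see: any number from the calculation.

The structures first. In `C[C:8]1(N)[C:1](=O)[O:6][CH2:7]1` the ring has four atoms: C8, C1, O6 and C7. C8 carries a methyl group and an amino group, C1 carries the carbonyl oxygen, and C7 is a methylene carbon. The products are `[CH2:7]=[C:8](C)N` and `O=[C:1]=[O:6]`. To get there, C8-C1 breaks and C7-O6 breaks. C8-C7 rises to a double bond, and C1-O6 rises to a double bond. The whole change reads `C[C:8]1(N)[C:1](=O)[O:6][CH2:7]1>>C[C:8](N)=[CH2:7].O=[C:1]=[O:6]`.

Now the forecast, kept short. The forecaster reasoned that the carbon-oxygen bond is the weaker and more polar of the two ring bonds to be lost. It expected negative charge to collect on O6 as that bond stretches, and it expected positive character to appear at C7 and at C8. The forecaster thought the amino group and the methyl group on C8 would steady that positive character. The barrier should therefore come down relative to a lactone lacking these groups, in the forecaster's view. The forecaster argued that the carbon-carbon bond would still cost energy, since it would get no polar help. For the geometry it expected C7-O6 to be stretched further than C8-C1 at the saddle point. The forecaster judged that both bonds would be roughly midway through breaking and that the energy release would be moderate, so it expected a central transition state.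

On to the computed geometry. The reacting atoms form a ring of four atoms at the saddle point, which has a single imaginary frequency of 911i cm-1. The ring starts with a C8-C1 distance of 1.55 Å at the reactant end of the path, and the optimised saddle point has a C8-C1 distance of 1.84 Å at the transition state. On this carbon-carbon distance, the forecast of 1.95 Å for C8-C1 came out 0.11 Å too long, which counts as a hit. The carbon-oxygen bond of the ring has a C7-O6 distance of 1.46 Å at the reactant end of the path, and the saddle point shows a C7-O6 distance of 2.07 Å at the transition state. The forecast of 2.05 Å for C7-O6 came out 0.02 Å too short, which counts as a hit.

Convention for what comes next: the bond orders are of Wiberg's kind, in the IAO basis and the charges are IAO charges, at B3LYP-D3(BJ)/def2-SVP. By that count, C8-C1 has made 46% of its change in bond order at the transition state, and C7-O6 has made 71% of its change in bond order. For the pair, the two breaking bonds have made 58% of their change in bond order on average. Where the saddle point lies along the path: the blind forecast that the transition state would be central holds: the saddle point is central.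

Finally the energies. To fix the convention, energies are given in electronic energy at ωB97M-V/def2-TZVP//B3LYP-D3(BJ)/def2-SVP in the gas phase, unless something else is named, and a barrier is counted from the minimum at the reactant end of the path. The fragmentation comes with a -22.2 kcal/mol reaction energy in electronic energy between the minima at the two ends of the path at ωB97M-V/def2-TZVP//B3LYP-D3(BJ)/def2-SVP in the gas phase. The climb out of the lactone is a 46.8 kcal/mol barrier in electronic energy above the minimum at the reactant end of the path at ωB97M-V/def2-TZVP//B3LYP-D3(BJ)/def2-SVP in the gas phase. As for that height, the blind forecast of 37.0 kcal/mol for the barrier in electronic energy above the minimum at the reactant end of the path at ωB97M-V/def2-TZVP//B3LYP-D3(BJ)/def2-SVP in the gas phase came out 9.8 kcal/mol too low.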